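`COC(=O)[N:7]=[N+:3]=[N-:1].COC[CH:5]=[CH2:8]>>COC[C@@H:5]1[N:7](C(=O)OC)[N:3]=[N:1][CH2:8]1`

`COC(=O)[N:7]=[N+:3]=[N-:1].N#CC[CH:5]=[CH2:8]>>COC(=O)[N:7]1[N:3]=[N:1][CH2:8][C@@H:5]1CC#N`

The two reactions shown share their class: either one, taken from left to right as drawn, is a 1,3-dipolar cycloaddition of an azide to an alkene.

Both reactions have on the left-hand side one azide: the methoxycarbonyl group sits on N7, and N7, N3 and N1 form a chain. Its partner in each case is an alkene with a double bond between C5 and C8, where C8 is a methylene end and C5 carries the substituent. The methoxymethyl member has a methoxymethyl group on C5; the cyanomethyl member has a cyanomethyl group there. That group is the one change between the members. On the right-hand side of each reaction stands a single molecule, with a ring of five atoms running C5, N7, N3, N1, C8 and back to C5. Two bonds form, N7-C5 and N1-C8. N7-N3 drops to a single bond, and C5-C8 drops to a single bond. The formal charges on N3 and N1 are gone from the right-hand side. On both sides the changed group stands directly on C5, an atom whose bonds change: on the left-hand side C5 is an alkene carbon, on the right-hand side a ring carbon bonded to N7 and C8. The group's methylene is the atom attached to C5, and the methoxy oxygen of the methoxymethyl member and the cyano group of the cyanomethyl member are attached to that methylene.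

One definition serves both members: right-hand side less left-hand side, taken between the separate, relaxed molecules of the two sides; the four reaction energies are electronic energies, computed for the gas phase; lower means more negative or less positive, and a lower member is named only where the two differ by more than 1.0 kcal/mol; at neither level is a structure relaxed again: reactants and products stand as optimised at B3LYP-D3(BJ)/def2-SVP.

The reaction energies at B3LYP/def2-SVP are -26.0 kcal/mol (the methoxymethyl member) and -23.9 kcal/mol (the cyanomethyl member): a difference of 2.1 kcal/mol, and the methoxymethyl member lies lower.

Taken at B3LYP-D3(BJ)/def2-SVP, the reaction energy is -32.5 kcal/mol in the methoxymethyl member's case and -30.6 kcal/mol in the cyanomethyl member's, so that the methoxymethyl member lies 1.9 kcal/mol lower.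

The difference, the cyanomethyl member's reaction energy less the methoxymethyl member's, is what a formal exchange would cost or give: the cyanomethyl member's reaction forwards together with the methoxymethyl member's backwards.

The step from B3LYP/def2-SVP to B3LYP-D3(BJ)/def2-SVP changes the reaction energy of the methoxymethyl member by -6.5 kcal/mol and that of the cyanomethyl member by -6.7 kcal/mol; the difference between the two changes by 0.2 kcal/mol, from +2.1 kcal/mol to +1.9 kcal/mol.

The count for this class covers 490 pairs built from 505 reactions: this change of level shifts a reaction energy by 7.2 kcal/mol and the difference within a pair by 0.7 kcal/mol, median sizes; in eight pairs out of ten the difference changes by at most 1.2 kcal/mol; of 353 pairs with a lower member at B3LYP/def2-SVP, that member is still the lower at B3LYP-D3(BJ)/def2-SVP in 310, the other one in none, and the call is too close in 43; that count includes this pair.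

For one more pair from the class, take the difference as it stands at B3LYP/def2-SVP and use that value at B3LYP-D3(BJ)/def2-SVP: eight pairs out of ten stay within 1.2 kcal/mol; of the 353 ranked pairs the ranking survives in 310; for a single reaction energy the median shift is 7.2 kcal/mol, two times the difference's 0.7 kcal/mol or more; the 1.2 kcal/mol reflects how the differences scatter, not how accurate either level is.

In this pair the difference changes by 0.2 kcal/mol, within the rule's 1.2 kcal/mol; and the methoxymethyl member keeps the lower reaction energy from B3LYP/def2-SVP to B3LYP-D3(BJ)/def2-SVP.

How often such an estimate holds was counted on some computed cases of the class; for further cases it may hold less often.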